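How far along its path does the saddle point of this step lie, and where does that place the step among those of its class?

At the reactant end of the path, before any bond has started to change, two separate molecules stand on the left of this scheme: `[CH:4]#[N+:7][CH2-:9].CO/[CH:3]=[CH:1]/C>>CO[C@H:3]1[CH2:9][N:7]=[CH:4][C@@H:1]1C`. The step drawn here, read from left to right, is a 1,3-dipolar cycloaddition of a nitrile ylide to an alkene.

The first molecule is the nitrile ylide, a chain of three atoms: C4, N7 and C9. C4 bears one hydrogen and is joined to N7 by a triple bond. N7 carries the formal positive charge and has no substituent beyond its two carbon neighbours. C9 is a methylene end with the formal negative charge, joined to N7 by a single bond. The two ends of this chain bear hydrogens alone.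

The second molecule is the alkene, with C1 and C3 joined by the double bond. C3 bears one hydrogen and a methoxy group, whose oxygen is bonded directly to C3. C1 bears one hydrogen and a methyl group. The methoxy and methyl groups are drawn trans across the double bond. Each alkene carbon thus carries one group beyond hydrogen.

Two new bonds form in this step, and no bond breaks. C4-C1 forms, joining the hydrogen-bearing end of the ylide to the alkene carbon with the methyl group. C9-C3 forms, joining the methylene end to the alkene carbon with the methoxy group. C1-C3 drops to a single bond.

In the drawn product, N7 stands between C9 and C4, with a single bond to C9 and a double bond to C4, and the formal charges are gone. The product is a neutral ring of five members, one of them nitrogen. Its ring runs from C3 to C9, on to N7 and C4, then to C1 and back to C3. The methoxy group stands on C3, next to the methylene carbon C9, and the methyl group stands on C1, next to C4. C1 and C3 are neighbours in the ring, and both are drawn as stereocentres.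

Energies are electronic, at B3LYP-D3(BJ)/def2-SVP in the gas phase, counted from the complex of the two partners; how far a bond has come means the share made of its change in Wiberg bond order between the path's two ends. This step's barrier is 15.4 kcal/mol and its reaction energy -59.5 kcal/mol. The saddle point in numbers: C4-C1 2.37 Å (bond order 0.27) and C9-C3 2.38 Å (bond order 0.28). At the saddle point the two forming bonds have come 28% of their way on the mean; its class, 166 steps computed alike, has a median of 23%, with eight of ten from 17% to 27%: this step lies at the upper edge of that span, within a point of its end. Of these steps the half with a reaction energy of -61.9 kcal/mol or under has its saddle points at a median of 22%, the other half at 24%: in this class the bonds have come less far at the saddle points of the more downhill steps; this step is of the less downhill half. The 87 classes computed alike, cut in three by their median reaction energies: in the most downhill third (-107.9 kcal/mol to -31.5 kcal/mol) the classes' saddle points lie at a median of 27%, in the middle third at 39%, in the third at the uphill end (-9.5 kcal/mol to +39.7 kcal/mol) at 51%; this step's class, at -61.9 kcal/mol, is of the first third; for related steps textbooks know this direction, the more downhill the earlier the saddle point, as the Hammond postulate. On a next step of this step's class allow for 6 points to either side of the class's median: eight of ten or more of its steps lie within that; less far the more downhill that next step is. For steps of this kind the more reliable ωB97M-V/def2-TZVP puts the reaction energy about 8 kcal/mol lower than B3LYP-D3(BJ)/def2-SVP does, which would make it about -68 kcal/mol for this step. At ωB97M-V/def2-TZVP the median reaction energy for this step's class would be about -70 kcal/mol in place of -61.9 kcal/mol.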